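`Cc1nc(Sc2ccc3c(c2)CCC(=O)N3C)s[c:8]1[C:1]1([O:5]C)[CH2:2][CH2:6][O:4][CH2:7][CH2:3]1`

Take the rings first. A thiazole ring carries a methyl group and, at C8, a saturated oxygen ring attached through C1; on its far side a sulfur bridge joins it to a benzene ring fused to a lactam ring with a methyl group on its nitrogen.

`Cc1nc(Sc2ccc3c(c2)CCC(=O)N3C)s[c:8]1[C:1]1([O:5]C)[CH2:2][CH2:6][O:4][CH2:7][CH2:3]1`

You asked what the ring holding O4 does here and what it costs. What happens here is a tetrahydropyran ring leaving its chair. Follow its atoms in order: C3-C7-O4-C6-C2-C1, with C1 bearing both a methoxy group through O5 and the thiazole through C8. The neural network potential OrbMol v2 supplied both energies and geometries. Two geometries frame the story. From the chair the ring moves to a twist-boat. The chair is the one in which O5 on C1 is equatorial and C8 on C1 is axial.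

The forecaster, holding only the drawing and the motion, began from a saturated ring with a single oxygen, whose way from chair to twist had to cross a crest with several torsions eclipsed at once. It judged that the short carbon-oxygen bonds and the bare O4 removed a little torsional strain compared with the all-carbon ring. The fully substituted C1 looked like the main disturbance, for the thiazole sat axial at the start with its face turned to limit contact with axial hydrogens, and that start was not especially relaxed. Moving to the twist form splayed the groups on C1 and eased those contacts, which the forecaster thought would trim both the crest and the end energy. Eclipsing around C1 threatened a penalty, but the path could dodge it by flattening near O4 instead. The methoxy oxygen O5 and the distant thioether and lactam portion were treated as spectators. It committed to a barrier a little below the parent ring's value and a twist form somewhat cheaper than the parent's.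

Now for the calculation. The potential aims to copy ωB97M-V in def2-TZVPD. The path was traced from the starting geometry across the crest to the final geometry. The measure is gas-phase electronic energy, from the starting minimum. The path crosses a saddle point 9.2 kcal/mol above the start. The path was traced from one starting conformer. The forecast of 9.6 kcal/mol for the barrier was 0.4 kcal/mol too high. The second minimum sits 4.7 kcal/mol above the first. On the end minus the start the forecaster said 4.8 kcal/mol, which is 0.1 kcal/mol too high. From the far end, the twist-boat faces a barrier of 4.5 kcal/mol for the way back. At the transition state the ring's puckering amplitude comes to 0.56 Å; it is 0.56 Å in the chair and 0.77 Å in the twist-boat. Whether this chair is the lower of the two was not computed. Other ways out of this chair, and the other chair, were not computed.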